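To make and break, read straight off `CC(C)OC[C:2]#[CH:4].C[S:3][OH:9]>>CC(C)OC/[CH:2]=[CH:4]/[S@@:3](C)=[O:9]`: C2-H9 and C4-S3 form, O9-H9 breaks. The step drawn here, read from left to right, is a syn addition of a sulfenic acid to an alkyne over five centres, giving the vinyl sulfoxide.

Left side, two molecules. `[CH:4]#[C:2]COC(C)C` is a terminal alkyne, the isopropyl ether of propargyl alcohol, with its triple bond between C2 and C4. `C[S:3][OH:9]` is methanesulfenic acid, with H9 on O9 and a methyl group on S3. Right side, one molecule: `CC(C)OC/C=C/[S@@](C)=O`, the vinyl sulfoxide.

The two alkyne carbons are not alike. C2 is the internal one and carries a methylene group, which bears the isopropoxy oxygen. C4 is the terminal one, and its substituent is a hydrogen of its own. Sulfur ends up on that terminal carbon through C4-S3, and the acid's hydrogen ends up on the internal carbon through C2-H9. C2-C4 is drawn triple on the left and double on the right. The sulfur-oxygen bond is drawn single in the acid and double in the sulfoxide, and O9 carries no hydrogen on the right. S3 is drawn with a defined configuration in the product. Across the new double bond, the methylene group on C2 and S3 on C4 are drawn trans, which places H9 and S3 cis to each other.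

The geometries, the harmonic frequencies and the energies all come from one level, B3LYP-D3(BJ)/def2-SVP in the gas phase; the class is one in which two molecules become one; the two reaction energies told here are taken between the separate, relaxed molecules of the two sides, as the product side's energy less the reactant side's; each species counts as an ideal gas at 1 atm, 298.15 K. The electronic reaction energy of this step, -28.2 kcal/mol, becomes -13.4 kcal/mol in free energy: the correction amounts to +14.8 kcal/mol. Two molecules end as one, so free motion has turned into vibration: the entropy term alone comes to +12.8 kcal/mol; beside the entropy term stands +2.0 kcal/mol of zero-point energy and thermal enthalpy. Over all 22,021 computed steps in which two molecules become one, whatever their class, none larger than 28 non-hydrogen atoms, the correction has a median of +18.1 kcal/mol, and four in five lie between +16.1 kcal/mol and +19.7 kcal/mol; without a class to go by, the estimate is the electronic reaction energy plus 18.1 kcal/mol, give or take 2.0 kcal/mol. That count is mostly of cycloadditions, though, and a whole class of any kind can lie outside its margin, often at about 15 kcal/mol. +15.2 kcal/mol is the median correction of 289 counted steps of this one class; four in five of them lie from +14.0 kcal/mol to +16.5 kcal/mol; the step told here stands inside that range. To estimate the reaction energy in free energy of a further step of this class, add 15.2 kcal/mol to its electronic reaction energy and allow 1.3 kcal/mol, as far as that range reaches from the median; the margins told here describe the correction's spread, not the reaction energy's accuracy. This step by the coarser rule: -10.1 kcal/mol, against -13.4 kcal/mol from the calculation, a gap of 3.3 kcal/mol, outside that rule's margin of 2.0 kcal/mol. By the class's rule the estimate is -28.2 kcal/mol plus 15.2 kcal/mol, or -13.0 kcal/mol: a gap of 0.4 kcal/mol to the computed -13.4 kcal/mol, inside that rule's margin of 1.3 kcal/mol; of the two the class's rule lands nearer.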